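`CC/[N:7]=[C:1](\C)[O:4][C:8](C)=O`

An ethyl group sits on N7, a methyl group sits on C1, and C8 is the carbonyl carbon of an acetyl group on O4, in the step `CC/[N:7]=[C:1](\C)[O:4][C:8](C)=O>>CC[N:7]([C:1](C)=[O:4])[C:8](C)=O`. The step drawn here, read from left to right, is a Mumm rearrangement. On the left stands one open-chain molecule: C1 is double-bonded to N7 and single-bonded to O4, and O4 links C1 to C8. N7 carries no hydrogen, and its only neighbours are C1 and the ethyl group. On the right stands an imide, also open-chain: N7 carries the ethyl group and two acetyl groups, one through C1 and one through C8. The new bond is N7-C8, and O4-C8 is gone. C8 passes from O4 to N7. C1-O4 rises to a double bond, and C1-N7 drops to a single bond. Reactant and product are isomers, one molecule on each side.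

Only the level of the energy changes: the geometries are those of B3LYP-D3(BJ)/def2-SVP; all energies are electronic energies in the gas phase; a reaction energy is the difference between the reactant and the product, each at its lowest located minimum. This step's reaction energy reads -19.5 kcal/mol at B3LYP-D3(BJ)/def2-SVP and -16.7 kcal/mol at B3LYP-D3(BJ)/def2-TZVP; the shift is +2.8 kcal/mol. For this class (147 counted steps), the median shift is +2.1 kcal/mol and eight of ten fall between +1.2 kcal/mol and +2.8 kcal/mol; among those counted, this step lies at the upper end of that span. For a further step in this class, add 2.1 kcal/mol to the value at B3LYP-D3(BJ)/def2-SVP, and the result estimates its reaction energy at B3LYP-D3(BJ)/def2-TZVP, allowing 0.9 kcal/mol, that span's farthest reach from its median; such a margin covers the move from one level to the other and says nothing of the error left at the second. On this step: -19.5 kcal/mol plus 2.1 kcal/mol gives -17.4 kcal/mol, where B3LYP-D3(BJ)/def2-TZVP gives -16.7 kcal/mol, a gap of 0.7 kcal/mol, inside the margin.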